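`N#C/[CH:3]=[CH:9]/[CH:2]=[CH2:5].C/[CH:8]=[CH:6]/[N+](=O)[O-]`

Two new single bonds have to be made in this step, C5-C8 and C3-C6, and no bond of the drawn structures is broken outright. The diene `[CH2:5]=[CH:2]/[CH:9]=[CH:3]/C#N` carries a cyano group on C3 and ends in the methylene carbon C5. Its partner `C/[CH:8]=[CH:6]/[N+](=O)[O-]` carries a methyl group on C8 and a nitro group on C6. In the product `C[C@@H:8]1[CH2:5][CH:2]=[CH:9][C@@H:3](C#N)[C@H:6]1[N+](=O)[O-]` a cyclohexene ring has closed. C5-C2, C9-C3 and C8-C6 each drop to a single bond, while C2-C9 rises to a double bond. At the saddle point the reacting atoms form a ring of six atoms, in the endo arrangement.

How high is the barrier of this one saddle point, and what does the answer depend on? Which kind of energy is quoted, and from which starting point is it counted? A convention comes before any figure: barriers are counted from the separated molecules; unless something else is named they are given in electronic energy, in the gas phase, at ωB97M-V/def2-TZVP//B3LYP-D3(BJ)/def2-SVP. On that convention the calculation gives a 20.1 kcal/mol barrier in electronic energy above the separated molecules at ωB97M-V/def2-TZVP//B3LYP-D3(BJ)/def2-SVP in the gas phase.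

The kind of energy is varied next. Zero-point energy is the vibrational energy that a molecule keeps even in its lowest vibrational state. With it included, the same saddle point shows a 22.1 kcal/mol barrier in electronic energy with zero-point energy above the separated molecules at ωB97M-V/def2-TZVP//B3LYP-D3(BJ)/def2-SVP in the gas phase. The thermal terms then lead to a 21.1 kcal/mol barrier in enthalpy above the separated molecules at ωB97M-V/def2-TZVP//B3LYP-D3(BJ)/def2-SVP in the gas phase. What does the free energy make of the step? The computed answer is a 36.0 kcal/mol barrier in free energy (harmonic, 1 atm) above the separated molecules at ωB97M-V/def2-TZVP//B3LYP-D3(BJ)/def2-SVP in the gas phase. With the low modes treated differently, one finds a 36.4 kcal/mol barrier in free energy (low modes after Grimme, 1 atm) above the separated molecules at ωB97M-V/def2-TZVP//B3LYP-D3(BJ)/def2-SVP in the gas phase. A change of standard state on top of that treatment leaves a 34.5 kcal/mol barrier in free energy (low modes after Grimme, 1 M) above the separated molecules at ωB97M-V/def2-TZVP//B3LYP-D3(BJ)/def2-SVP in the gas phase.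

The starting point of the count is the remaining matter. From where else can the climb to this saddle point be counted? With the second starting point, the optimised structures yield a 21.1 kcal/mol barrier in electronic energy above the complex of the two partners at ωB97M-V/def2-TZVP//B3LYP-D3(BJ)/def2-SVP in the gas phase. In free energy the same zero gives a 26.9 kcal/mol barrier in free energy (harmonic, 1 atm) above the complex of the two partners at ωB97M-V/def2-TZVP//B3LYP-D3(BJ)/def2-SVP in the gas phase. How far apart do the two zeros lie at the level of the geometries? There, counted from the complex of the two partners the barrier in electronic energy at B3LYP-D3(BJ)/def2-SVP in the gas phase is 2.8 kcal/mol higher than counted from the separated molecules. Keep basis-set superposition in mind: with a double-zeta basis, partners that sit close use each other's basis functions, so the complex and the saddle point both come out a few kcal/mol too low relative to the separated molecules.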